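On seeing `COC(=O)[CH:5]=[N+:9]=[N-:1].Clc1ccccc1C[C:8]#[CH:7]>>COC(=O)[C@@H:5]1[N:9]=[N:1][CH:7]=[C:8]1Cc1ccccc1Cl`, the forecaster thought of the diazo ester as a dipole. The step drawn here, read from left to right, is a 1,3-dipolar cycloaddition of a diazo compound to an alkyne. Partner A is `COC(=O)[CH:5]=[N+:9]=[N-:1]`, which bears N1, C5 and N9, and partner B is `[CH:7]#[C:8]Cc1ccccc1Cl`, which bears C7 and C8.

What does the drawing settle before any calculation? C5 carries the ester group and one hydrogen. C7 is the terminal alkyne carbon, and C8 carries a methylene group joined to a chlorinated benzene ring. Two bonds form, C5-C8 and N1-C7, and they close a ring of five atoms: C5, N9, N1, C7 and C8. What the drawing leaves open is how high the barrier stands, how long the two contacts are at the saddle point and where on the path that saddle point lies.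

What might decide the height? The forecaster reasoned that an alkyne with no activating group would be a poor partner for the dipole. It also thought that bringing two molecules together would add an entropic cost to the free-energy barrier. And the contacts? The forecaster assumed that C7 would be the more nucleophilic and more accessible end of the alkyne, and it expected N1-C7 to be the shorter contact. The forecaster reasoned that conjugation with the ester should reduce the orbital coefficient at C5, and it expected C5-C8 to be the longer contact. The forecaster concluded that the transition state would be early, since both contacts should still be long and the ring should be far from closed.

Each of these claims needs a number. Is there a true saddle point between the two sides? The optimised structure has a single imaginary frequency of 485i cm-1. Along the path the bonds change in one stage.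

How long is the contact at the terminal carbon? The geometry has N1-C7 measuring 2.19 Å at the transition state. The forecast of 2.20 Å for N1-C7 proved 0.01 Å too long, which counts as a hit. Now the contact at the ester-bearing carbon. The same structure has C5-C8 measuring 2.28 Å. The forecast of 2.45 Å for C5-C8 proved 0.17 Å too long. A distance means little until it is set beside its end point, so what do the finished bonds look like? The ring closes with C5-C8 measuring 1.51 Å at the product end of the path and N1-C7 measuring 1.42 Å.

How much bond do those contacts amount to at the saddle point? By bond order is meant the Wiberg bond order in the IAO basis, by charge the IAO charge, at B3LYP-D3(BJ)/def2-SVP. The optimised structure carries a C5-C8 bond order of 0.29 at the transition state and an N1-C7 bond order of 0.32. The bonds already present in the partners stand at a C5-N9 bond order of 1.24, a C8-C7 bond order of 2.52 and an N9-N1 bond order of 2.30. How far has each forming bond come? C5-C8 has covered 29% of the way to its product bond order, and N1-C7 has covered 28% of the way to its product bond order. C5-C8 and N1-C7 are about equally far along at the transition state. On average the two forming bonds stand at 29% of their change in bond order at the transition state. Where, then, does the saddle point lie on the path? The blind forecast that the transition state would be early holds: the saddle point is early.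

That leaves the energies, and a sceptic wants to know what each one counts. The level is B3LYP-D3(BJ)/def2-TZVP//B3LYP-D3(BJ)/def2-SVP in the gas phase, the energies are given in free energy (harmonic, 1 M) and a barrier is counted from the separated molecules, unless something else is named. Which frontier pairing is the closer one? The gap from the HOMO of partner B to the LUMO of partner A at B3LYP-D3(BJ)/def2-SVP, 4.8 eV, is smaller than the gap from the HOMO of partner A to the LUMO of partner B at B3LYP-D3(BJ)/def2-SVP, 6.2 eV. What does it cost to bring each molecule into its shape at the saddle point? Partner A needs 21.8 kcal/mol of electronic energy to distort partner A into its transition-state shape at B3LYP-D3(BJ)/def2-SVP in the gas phase. Partner B needs 12.5 kcal/mol of electronic energy to distort partner B into its transition-state shape at B3LYP-D3(BJ)/def2-SVP in the gas phase. What comes back from the contact between them? The answer is an electronic interaction energy of -21.3 kcal/mol between the two distorted partners at the transition state at B3LYP-D3(BJ)/def2-SVP in the gas phase. The 21.8 kcal/mol of electronic energy to distort partner A, the 12.5 kcal/mol of electronic energy to distort partner B and the electronic interaction energy of -21.3 kcal/mol between them add up to the barrier of 13.0 kcal/mol in electronic energy above the separated molecules at B3LYP-D3(BJ)/def2-SVP in the gas phase.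

What lies beyond the saddle point? The step as a whole comes to a -25.8 kcal/mol reaction energy between the separate, relaxed molecules of the two sides, in free energy (harmonic, 1 M) at B3LYP-D3(BJ)/def2-TZVP//B3LYP-D3(BJ)/def2-SVP in the gas phase. One height remains open, the one in free energy. The calculation arrives at a barrier of 29.6 kcal/mol above the separated molecules, in free energy (harmonic, 1 M) at B3LYP-D3(BJ)/def2-TZVP//B3LYP-D3(BJ)/def2-SVP in the gas phase. The blind forecast of 27.0 kcal/mol for the barrier in free energy (harmonic, 1 M) above the separated molecules at B3LYP-D3(BJ)/def2-TZVP//B3LYP-D3(BJ)/def2-SVP in the gas phase proved 2.6 kcal/mol too low. On the same geometries the more reliable ωB97M-V/def2-TZVP gives this step a reaction energy of -33.5 kcal/mol in free energy.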